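`C[C:1](C)(c1ccc(F)cc1)[C:6](=O)[N-:7][Cl:2]`

C1 carries two methyl groups and a phenyl ring with a fluorine on it, and it is bonded to the carbonyl carbon C6. Next to C6 stands N7, with a formal negative charge and a chlorine, Cl2. The whole step as drawn is `C[C:1](C)(c1ccc(F)cc1)[C:6](=O)[N-:7][Cl:2]>>C[C:1](C)(c1ccc(F)cc1)[N:7]=[C:6]=O.[Cl-:2]`. As drawn, from left to right, this step is a Hofmann rearrangement of an N-haloamide anion to an isocyanate and a halide ion. Reading the two sides against each other, C1-N7 forms, while C1-C6 and N7-Cl2 break. C6-N7 rises to a double bond. So the carbon with its methyl groups and ring has to leave C6 and land on N7, and the chlorine has to depart as chloride.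

Three questions come from this drawing. Does the path pause at an intermediate, with chloride gone and C1 still on C6? What do the bonds look like at the saddle point? And which atom takes up the negative charge?

The path has a single stage, and the saddle point has a single imaginary frequency of 440i cm-1. The optimised structure there shows 2.26 Å for C1-N7 and 1.84 Å for C1-C6 and 2.36 Å for N7-Cl2 at the transition state. For comparison, the starting anion has C1-C6 measuring 1.57 Å at the reactant end of the path and N7-Cl2 measuring 1.81 Å, and the finished isocyanate has C1-N7 measuring 1.45 Å at the product end of the path.

By bond order is meant the Wiberg bond order in the IAO basis, by charge the IAO charge, at B3LYP-D3(BJ)/ma-def2-SVP (with p functions on hydrogen). How far has each bond come? C1-N7 has covered 19% of the way to its product bond order at the transition state, C1-C6 has covered 43% of the way to its product bond order, and N7-Cl2 has covered 60% of the way to its product bond order. Along the path C1-N7 lags behind N7-Cl2. The three forming and breaking bonds have made 41% of their change in bond order on average at the transition state, and the transition state is central.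

Now the charge. The anion has Cl2 with a charge of -0.14 e at the reactant end of the path, and the saddle point has Cl2 with a charge of -0.66 e at the transition state. Turning to the nitrogen, the anion has N7 with a charge of -0.54 e at the reactant end of the path, and the saddle point has N7 with a charge of -0.35 e at the transition state.

What remains is the cost of the step and where it ends. The setting, unless another is named: free energy (low modes after Grimme, 1 atm), ωB97M-V/def2-TZVP//B3LYP-D3(BJ)/ma-def2-SVP (with p functions on hydrogen), a conductor-like polarizable continuum model of water, with a barrier measured from the reactant at its lowest located minimum; the geometries were optimised in that medium too. How much does the height of the climb depend on the method chosen for the energy? In the calculation, keeping the structures of the saddle point and of the minima on both sides as B3LYP-D3(BJ)/ma-def2-SVP (with p functions on hydrogen) gave them, the barrier in free energy (low modes after Grimme, 1 atm) above the reactant at its lowest located minimum in a conductor-like polarizable continuum model of water is 11.8 kcal/mol at B3LYP-D3(BJ)/ma-def2-SVP (with p functions on hydrogen), 13.0 kcal/mol at B3LYP-D3(BJ)/def2-TZVP, 20.7 kcal/mol at M06-2X/def2-TZVP, 17.5 kcal/mol at PBE0-D3(BJ)/def2-TZVP and 20.8 kcal/mol at ωB97M-V/def2-TZVP. The step ends with a -46.9 kcal/mol reaction energy at ωB97M-V/def2-TZVP//B3LYP-D3(BJ)/ma-def2-SVP (with p functions on hydrogen) in a conductor-like polarizable continuum model of water, in free energy (low modes after Grimme, 1 atm), between the separate, relaxed molecules of the two sides.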